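Question: for the step `C=[C-:9]/[N+:6]([C:4](=C)O)=[CH:8]\C>>C=[C:9]([C:4](=C)O)/[N:6]=[CH:8]\C`, how high is the barrier, how long are the two changing bonds at the transition state, and where along the path does that transition state lie?

The forecaster thought at once of an anionic shift between neighbouring atoms. As drawn, the reactant `C=[C-:9]/[N+:6](=[CH:8]\C)[C:4](=C)O` carries a formal negative charge on C9 and a formal positive charge on N6. The hydroxyvinyl group is attached to N6 through C4. In the product `C=[C:4](O)[C:9](=C)/[N:6]=[CH:8]\C` the same group is attached to C9, and both formal charges are gone. The bond C4-C9 forms and the bond C4-N6 breaks.

The forecaster reasoned that the charged reactant would lie high in energy and that the neutral, conjugated product would lie low. The forecaster pictured a bridged transition state in which the migrating carbon would be partly bonded to the nitrogen and to the carbanionic carbon at once. It reasoned that the migrating carbon, being part of a double bond, could take up electron density from the carbanion while its link to nitrogen gave way. To the forecaster this should make the shift easier than that of an alkyl group. The forecaster thought that the hydroxyl group would make the migrating carbon somewhat less ready to accept that density, which should add a little to the climb. It reasoned that the nitrogen would leave readily, since its developing lone pair would become part of the new imine. The forecaster concluded that the barrier should be a moderate one. In the bridged arrangement the forecaster expected the breaking bond to be clearly stretched and the forming bond to be still long. The forecaster judged that the transition state would be central.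

Now the calculation, beginning with the geometry of the migrating carbon. The new bond is taken up at the saddle point, where the optimised structure has C4-C9 measuring 1.72 Å at the transition state; its end value is C4-C9 measuring 1.49 Å at the product end of the path. On this distance, the blind forecast of 2.05 Å for C4-C9 at the transition state is 0.33 Å longer than the calculated value. The bond to nitrogen starts with C4-N6 measuring 1.44 Å at the reactant end of the path, and the saddle point shows C4-N6 measuring 1.49 Å at the transition state. The forecast of 1.75 Å for C4-N6 is 0.26 Å longer than the calculated value.

How far has each bond come in electronic terms? A word on definitions is needed: by bond order is meant the Wiberg bond order in the IAO basis, by charge the IAO charge, at B3LYP-D3(BJ)/def2-SVP. The computed structure carries a bond order of 0.56 for C4-C9 at the transition state and a bond order of 0.80 for C4-N6. Set against the end points of the path, C4-C9 has covered 56% of the way to its product bond order, while C4-N6 has covered 19% of the way to its product bond order. As for the sequence, along the path C4-C9 changes before C4-N6, and the path runs in one stage. The carbanionic carbon can be followed by its charge: C9 begins with a charge of -0.23 e on C9 at the reactant end of the path and arrives at a charge of -0.01 e on C9 at the transition state. For the two bonds as a pair, on average the two forming and breaking bonds stand at 38% of their change in bond order. Concerning the place of the saddle point on the path, the blind forecast that the transition state would be central does not hold: the transition state is early.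

What remains is the energy. Its convention is stated once: what follows is electronic energy at ωB97M-V/def2-TZVP on geometries from B3LYP-D3(BJ)/def2-SVP in the gas phase wherever nothing else is named, with each barrier counted from the minimum at the reactant end of the path. Between its two ends the step has a -55.5 kcal/mol reaction energy in electronic energy between the minima at the two ends of the path at ωB97M-V/def2-TZVP//B3LYP-D3(BJ)/def2-SVP in the gas phase. The climb to the bridged structure comes out as a barrier of 33.0 kcal/mol in electronic energy above the minimum at the reactant end of the path at ωB97M-V/def2-TZVP//B3LYP-D3(BJ)/def2-SVP in the gas phase. Against that figure, the blind forecast of 20.0 kcal/mol for the barrier in electronic energy above the minimum at the reactant end of the path at ωB97M-V/def2-TZVP//B3LYP-D3(BJ)/def2-SVP in the gas phase lies 13.0 kcal/mol under the calculated value.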